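Faced with `Fc1ccc([C:3]#[N+:9][O-:5])cc1.CS[C:7]#[C:4]C>>CS[c:7]1[c:3](-c2ccc(F)cc2)[n:9][o:5][c:4]1C`, the forecaster reasoned that the substituents would set the polarity of the step. As drawn, from left to right, this step is a 1,3-dipolar cycloaddition of a nitrile oxide to an alkyne. Partner A is `[O-:5][N+:9]#[C:3]c1ccc(F)cc1`, which bears C3, O5 and N9, and partner B is `C[C:4]#[C:7]SC`, which bears C4 and C7.

Read the drawing plainly before anything else. In partner A, C3 is bonded to the para-fluorophenyl ring and to N9, which carries a formal positive charge, and O5 carries the formal negative charge. Partner B is a carbon-carbon triple bond from C7 to C4, with a methylthio group on C7 and a methyl group on C4. Nothing leaves, so every atom of both partners ends up in the product. Two bonds form, C3-C7 and O5-C4, and they close a five-membered ring of C3, N9, O5, C4 and C7. In that ring C3 keeps the para-fluorophenyl group, C7 the methylthio group and C4 the methyl group.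

The forecaster reasoned that the methylthio group on C7 would push electron density through the triple bond toward C4. That should make C4 the more nucleophilic alkyne carbon and leave C7 able to accept density from partner A. On partner A the forecaster expected C3 to be the electrophilic end and O5 the nucleophilic end. The forecaster expected the push from sulfur and the softer carbon-carbon contact to make C3-C7 the shorter forming bond and O5-C4 the longer one at the transition state.

The forecaster judged that the barrier would depend mainly on the distortion needed to bend the two partners. It reasoned that the sulfur substituent would narrow the orbital gap of the alkyne and ease that distortion. The forecaster expected a barrier somewhat below that of a plain dialkyl alkyne. The forecaster also expected a strongly exothermic closure of the ring. It reasoned from that exothermicity and from its forming distances that the transition state should lie early.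

Now to the calculation. Its transition state carries a single imaginary frequency of 406i cm-1. Start with the carbon-carbon contact, where the optimised structure has C3-C7 at 2.28 Å at the transition state. The forecast of 2.22 Å for C3-C7 is 0.06 Å shorter than the calculated value and counts as a hit. Turn to the oxygen end of the new ring, where the same structure has O5-C4 at 2.28 Å. The forecast of 2.40 Å for O5-C4 is 0.12 Å longer than the calculated value and counts as a hit. For scale, the path ends with C3-C7 at 1.45 Å at the product end of the path and O5-C4 at 1.34 Å.

How much bonding is there at the saddle point? By bond order is meant the Wiberg bond order in the IAO basis, by charge the IAO charge, at B3LYP-D3(BJ)/def2-SVP. The two new contacts show a C3-C7 bond order of 0.24 at the transition state and an O5-C4 bond order of 0.20. Within the two partners, the bonds already present stand at an N9-O5 bond order of 1.40, a C3-N9 bond order of 2.10 and a C7-C4 bond order of 2.46. C3-C7 has made 20% of its change in bond order, and O5-C4 has made 18% of its change in bond order. The two forming bonds have made 19% of their change in bond order on average. As to where the saddle point sits on the path, the blind forecast that the transition state would be early holds: this is an early transition state.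

Next come the orbitals and the energies. Unless something else is named, an energy here is an electronic energy with zero-point energy at ωB97M-V/def2-TZVP on geometries from B3LYP-D3(BJ)/def2-SVP in the gas phase, and a barrier is counted from the separated molecules. Partner B comes with the HOMO of partner B at -5.8 eV at B3LYP-D3(BJ)/def2-SVP and the LUMO of partner B at 0.2 eV at B3LYP-D3(BJ)/def2-SVP. Partner A comes with the HOMO of partner A at -6.5 eV at B3LYP-D3(BJ)/def2-SVP and the LUMO of partner A at -1.6 eV at B3LYP-D3(BJ)/def2-SVP. The gap from the HOMO of partner B to the LUMO of partner A at B3LYP-D3(BJ)/def2-SVP, 4.2 eV, is smaller than the gap from the HOMO of partner A to the LUMO of partner B at B3LYP-D3(BJ)/def2-SVP, 6.7 eV.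

For the whole change from the two partners to the ring, the calculation has a -80.7 kcal/mol reaction energy in electronic energy with zero-point energy between the separate, relaxed molecules of the two sides at ωB97M-V/def2-TZVP//B3LYP-D3(BJ)/def2-SVP in the gas phase. For the climb to the transition state, the computed result is a barrier in electronic energy with zero-point energy above the separated molecules at ωB97M-V/def2-TZVP//B3LYP-D3(BJ)/def2-SVP in the gas phase that comes to 14.4 kcal/mol. The blind forecast of 13.0 kcal/mol for the barrier in electronic energy with zero-point energy above the separated molecules at ωB97M-V/def2-TZVP//B3LYP-D3(BJ)/def2-SVP in the gas phase lies 1.4 kcal/mol under the calculated value and counts as a hit.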